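In `NC(=O)[CH:6]=[CH2:8].COc1ccc([C:1](=[O:9])[O:2][OH:4])cc1>>NC(=O)[C@H:6]1[CH2:8][O:4]1.COc1ccc([C:1]([OH:9])=[O:2])cc1`, C6 of the alkene carries the amide group and one hydrogen, C8 is the methylene end of the double bond C8-C6, and O4 is the peroxy oxygen that carries H4 and is bonded to O2, while C1 holds both O2 and the carbonyl oxygen O9. The step drawn here, read from left to right, is an epoxidation of an alkene by a peracid (the Prilezhaev reaction). Two molecules stand on the left of the arrow. `[CH2:8]=[CH:6]C(N)=O` is acrylamide, a terminal alkene with the amide group on its inner carbon. `COc1ccc([C:1](=[O:9])[O:2][OH:4])cc1` is para-methoxyperoxybenzoic acid, a benzene ring with a methoxy group para to the peracid group. Two molecules stand on the right. `NC(=O)[C@H:6]1[CH2:8][O:4]1` is an epoxide, a three-membered ring of one oxygen and two carbons, with the amide group on one of the ring carbons. `COc1ccc([C:1](=[O:2])[OH:9])cc1` is para-methoxybenzoic acid. Following the labels across the arrow, O4 passes from O2 to the alkene carbons: O4-O2 breaks, C8-O4 forms and C6-O4 forms. C8-C6 drops to a single bond. H4 passes from O4 to O9: O4-H4 breaks and H4-O9 forms. On the acid side, C1-O9 drops to a single bond and O2-C1 rises to a double bond, which makes O2 the carbonyl oxygen of the product acid and O9 its hydroxyl oxygen. In the epoxide, C6 is a stereocentre, drawn with one configuration. A reaction energy is the difference between the separate, relaxed molecules of the two sides; electronic energies in the gas phase are used throughout; the geometries come from B3LYP-D3(BJ)/def2-SVP and stay the same at both levels. From B3LYP-D3(BJ)/def2-SVP to ωB97M-V/def2-TZVP this step's reaction energy goes from -48.5 kcal/mol to -50.5 kcal/mol: a shift of -2.0 kcal/mol. In this class, with 503 steps counted, the median shift is -2.0 kcal/mol and eight of ten fall between -2.8 kcal/mol and -1.4 kcal/mol; this step, one of those counted, lies inside that span. With a further step of this class in hand, the estimate of the reaction energy at ωB97M-V/def2-TZVP is the value at B3LYP-D3(BJ)/def2-SVP less 2.0 kcal/mol, give or take 0.8 kcal/mol, that span's farthest reach from its median; it is the shift's spread that the margin measures: how near either level comes to the true value is another matter. Worked on this step, -48.5 kcal/mol less 2.0 kcal/mol makes -50.5 kcal/mol: the value at ωB97M-V/def2-TZVP, to the tenth.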